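Take a look at the starting structure, `COc1ccc([C:2]([S:7][CH2:8][CH:5]=[CH2:9])=[CH2:6])cc1`, and begin with what sits where. Sulfur, S7, is bonded to two carbons. On one side it holds C2, which carries an aryl ring bearing a methoxy group and a double bond to the methylene end C6. On the other side it holds C8, a methylene group that leads through C5 to the terminal methylene C9, with a double bond between C5 and C9. C6 and C9 carry nothing but hydrogens. Count along the chain from C6 through C2, S7, C8 and C5 to C9, and you have six atoms.

Which bonds change? Here is the step as drawn: `COc1ccc([C:2]([S:7][CH2:8][CH:5]=[CH2:9])=[CH2:6])cc1>>COc1ccc([C:2](=[S:7])[CH2:6][CH2:9][CH:5]=[CH2:8])cc1`. C6-C9 forms and S7-C8 breaks. In the same step, C2-S7 rises to a double bond and C6-C2 drops to a single bond, while C8-C5 rises to a double bond and C5-C9 drops to a single bond. The product, `[CH2:8]=[CH:5][CH2:9][CH2:6][C:2](=[S:7])c1ccc(OC)cc1`, has S7 double-bonded to C2 and a terminal double bond between C8 and C5.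

Where, then, is the fork? Both paths make and break these same bonds and reach the same drawn product. They go by two names, chair and boat. At the saddle point of the chair path, the six atoms of the ring lie roughly as in the chair form of cyclohexane, and on the boat path roughly as in its boat form.

What would you expect from the structures alone? The forecaster reasoned that a chair would keep the two three-atom halves staggered. The forecaster argued that a boat would force eclipsing and a repulsion between the central atoms of those halves across the ring. The forecaster thought that the long bonds to sulfur would make the penalty for a boat smaller than with oxygen. The forecaster expected that the chair path would have the lower barrier by a margin narrower than in the oxygen or carbon analogues.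

One convention before any energy: the level is ωB97M-V/def2-TZVP//B3LYP-D3(BJ)/def2-SVP in the gas phase, the energies are given in electronic energy and a barrier is counted from the reactant at its lowest located minimum, unless something else is named. On the ordering of the two paths, the blind forecast that the chair path would have the lower barrier holds: the barrier in electronic energy above the reactant at its lowest located minimum at ωB97M-V/def2-TZVP//B3LYP-D3(BJ)/def2-SVP in the gas phase on the chair path, 25.8 kcal/mol, is lower than that on the boat path, 31.8 kcal/mol. Concerning the size of the gap, the blind forecast of 3.0 kcal/mol for the gap by which the chair path would lie below the other, both barriers taken in electronic energy above the reactant at its lowest located minimum at ωB97M-V/def2-TZVP//B3LYP-D3(BJ)/def2-SVP in the gas phase, came out 3.0 kcal/mol too small.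

In the calculation, the barrier in electronic energy above the reactant at its lowest located minimum at ωB97M-V/def2-TZVP//B3LYP-D3(BJ)/def2-SVP in the gas phase of the boat path lies 6.0 kcal/mol above that of the chair path. The chair path is favoured over the boat path, of the paths computed. What about the energy change from start to finish? The reaction energy in electronic energy between the reactant and the product, each at its lowest located minimum at ωB97M-V/def2-TZVP//B3LYP-D3(BJ)/def2-SVP in the gas phase on the chair path, -3.6 kcal/mol, and that on the boat path, -3.5 kcal/mol, are about the same.

Now walk up to each saddle point and look at the two bonds that form and break. The chair structure has 2.11 Å for C6-C9 and 2.28 Å for S7-C8 at the chair transition state. The optimised boat structure has 2.20 Å for C6-C9 and 2.41 Å for S7-C8 at the boat transition state. How far have these bonds come in terms of bonding? Bond orders are Wiberg bond orders in the IAO basis, at B3LYP-D3(BJ)/def2-SVP. Measured that way, the mean share of their change in bond order that the two forming and breaking bonds have made at the chair transition state, 46%, and that at the boat transition state, 48%, are about the same. How evenly do the two bonds move? The synchronicity at the boat transition state, 0.83, is smaller than that at the chair transition state, 0.97, and S7-C8 and C6-C9 are about equally far along at the chair transition state. Where on the path do the saddle points stand? The transition state is central in both paths.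

Does the barrier go along with the C6-C9 distance at the transition state in this pair?

In this pair the lower barrier in electronic energy above the reactant at its lowest located minimum at ωB97M-V/def2-TZVP//B3LYP-D3(BJ)/def2-SVP in the gas phase goes with the shorter C6-C9 distance at the transition state.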